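`CC(=O)/[CH:2]=[N+:9](\C)[CH2-:7].COC[CH:6]=[CH2:3]`

I start with the bonds. C2-C3 and C7-C6 have to be made, and C3-C6 drops to a single bond. I write the reaction down as drawn: `CC(=O)/[CH:2]=[N+:9](\C)[CH2-:7].COC[CH:6]=[CH2:3]>>COC[C@H:6]1[CH2:7][N:9](C)[C@@H:2](C(C)=O)[CH2:3]1`. The step drawn here, read from left to right, is a 1,3-dipolar cycloaddition of an azomethine ylide to an alkene.

Now I read the partners atom by atom. In `CC(=O)/[CH:2]=[N+:9](\C)[CH2-:7]`, C2 carries the carbonyl group and a hydrogen, and it is double-bonded to N9. N9 carries a methyl group and the formal positive charge. C7 is a methylene end with the formal negative charge. So the chain C2, N9, C7 has two open ends, and those ends are where the new bonds go. In `COC[CH:6]=[CH2:3]`, C3 is the terminal methylene and C6 carries the methoxymethyl group. C2 goes to C3. C7 goes to C6. The product `COC[C@@H:6]1[CH2:3][C@H:2](C(C)=O)[N:9](C)[CH2:7]1` holds a five-membered ring with one nitrogen atom in it. In the drawn product, N9 has three single bonds, to C2, C7 and its methyl group. The formal charges are gone. C2 and C6 are stereocentres there.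

In the calculation, the transition state has the endo shape, with methoxymethyl as the reference group on the alkene. It is also s-cis at the carbonyl group on C2.

What is open now is the energy along this path and the place of the transition state on it. I fix my terms. For the numbers, unless something else is named, an energy here is an electronic energy at B3LYP-D3(BJ)/def2-SVP in the gas phase and a barrier is counted from the complex of the two partners. For the bonds, the bond orders are of Wiberg's kind, in the IAO basis.

I keep my eyes on C2-C3 and C7-C6. Where does the transition state lie? The transition state is reached at 42% of the stretch of the path in which the bonds change. I look at C2-C3 and C7-C6 there, and at 42% of the stretch of the path in which the bonds change, the electronic energy at B3LYP-D3(BJ)/def2-SVP in the gas phase is 6.6 kcal/mol above the complex of the two partners, with C2-C3 at 2.45 Å (bond order 0.27), C7-C6 at 2.26 Å (0.33).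

How high is that climb? The calculation puts it at a barrier of 6.6 kcal/mol at B3LYP-D3(BJ)/def2-SVP in the gas phase, in electronic energy, above the complex of the two partners. Beside it stands a barrier of 7.6 kcal/mol at ωB97M-V/def2-TZVP//B3LYP-D3(BJ)/def2-SVP in the gas phase, in electronic energy, above the complex of the two partners.

How far have the bond changes come at that point? Judged by how far the bond changes have come at the transition state, 30% on average (under 40% early, over 60% late), the transition state is early; the per cent of the stretch says where it lies on the way, which is another measure.

Along the path the bonds change in one stage.

I go on to a second point for C2-C3 and C7-C6. At 98% of the stretch of the path in which the bonds change, the electronic energy at B3LYP-D3(BJ)/def2-SVP in the gas phase is 31.7 kcal/mol below the complex of the two partners, with C2-C3 at 1.73 Å (bond order 0.89), C7-C6 at 1.58 Å (0.95). The point at 98% of that stretch is not the path's end: its energy stands 10.6 kcal/mol above the minimum at the product end of the path. The step has a reaction energy of -42.3 kcal/mol at B3LYP-D3(BJ)/def2-SVP in the gas phase, in electronic energy, between the minima at the two ends of the path. For steps of this kind the more reliable ωB97M-V/def2-TZVP puts the reaction energy about 9 kcal/mol lower than B3LYP-D3(BJ)/def2-SVP does, which would make it about -51 kcal/mol for this step.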